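The reactant `CC(C)[C:3]1=[CH:1][CH2:2][S:6](=O)(=O)[C@H:8]1C` is built on a five-membered ring. Its sulfur, S6, bears two oxygens and is bonded to C2 and to C8. C2 is a methylene carbon, and C8 bears a methyl group and one hydrogen. C3, the neighbour of C8, bears an isopropyl group and is double-bonded to C1, which is joined to C2. Both paths start from this structure and change the same bonds. The labelled reaction of the Z-alkene path is `CC(C)[C:3]1=[CH:1][CH2:2][S:6](=O)(=O)[C@H:8]1C>>CC(C)/[C:3]([CH:1]=[CH2:2])=[CH:8]/C.O=[S:6]=O`. C2-S6 breaks and C8-S6 breaks, and S6 leaves as sulfur dioxide. C1-C3 drops to a single bond, C2-C1 rises to a double bond and C3-C8 rises to a double bond. The result is a diene with C2 and C8 as its ends. The paths part only in the geometry about C3-C8: the Z-alkene path gives `C=C/C(=C\C)C(C)C` and the E-alkene path gives `C=C/C(=C/C)C(C)C`.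

The forecaster reasoned that the ends of the diene would turn as the ring opened, and that the methyl group on C8 could swing one of two ways. Outward rotation would put the methyl on the side of the isopropyl group and give the E-alkene. Inward rotation would put it on the side of C1 and give the Z-alkene. Inward rotation would sweep the methyl through the region between C8 and C2. The forecaster expected contact there with the inner hydrogen on C2 while the new double bonds were still forming. Outward rotation would avoid that region. It should leave the methyl cis to the isopropyl group on C3. The forecaster judged that this contact would be soft since the isopropyl group could turn its lone hydrogen toward the methyl. The forecaster reasoned that the inward penalty would outweigh the outward contact. The forecaster expected that the E-alkene path would have the lower barrier. It thought that the isopropyl group would trim that preference to a definite gap between the barriers.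

For the energies, the level is ωB97M-V/def2-TZVP//B3LYP-D3(BJ)/def2-SVP in the gas phase and the energies are given in electronic energy, unless something else is named; a barrier is counted from the reactant at its lowest located minimum. The blind forecast that the E-alkene path would have the lower barrier holds: the barrier in electronic energy above the reactant at its lowest located minimum at ωB97M-V/def2-TZVP//B3LYP-D3(BJ)/def2-SVP in the gas phase on the Z-alkene path, 38.5 kcal/mol, is higher than that on the E-alkene path, 33.9 kcal/mol. On the size of the gap, the blind forecast of 2.0 kcal/mol for the gap by which the E-alkene path would lie below the other, both barriers taken in electronic energy above the reactant at its lowest located minimum at ωB97M-V/def2-TZVP//B3LYP-D3(BJ)/def2-SVP in the gas phase, came out 2.6 kcal/mol too small. The E-alkene path is favoured over the Z-alkene path, of the paths computed, and the barrier in electronic energy above the reactant at its lowest located minimum at ωB97M-V/def2-TZVP//B3LYP-D3(BJ)/def2-SVP in the gas phase of the Z-alkene path lies 4.6 kcal/mol above that of the E-alkene path.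

The saddle points come next. By bond order is meant the Wiberg bond order in the IAO basis, by charge the IAO charge, at B3LYP-D3(BJ)/def2-SVP. The transition state is central in both paths. The two paths are about the same in the mean share of their change in bond order that the two breaking bonds have made, the charge on C2, the charge on C8 and the synchronicity, all at the transition state. One contrast lies at S6, the atom that leaves: the charge on S6 at the E-alkene transition state, 1.51 e, is more positive than that at the Z-alkene transition state, 1.48 e.

Beyond the saddle points lie the separated products, the diene and sulfur dioxide. The reaction energy in electronic energy between the separate, relaxed molecules of the two sides at ωB97M-V/def2-TZVP//B3LYP-D3(BJ)/def2-SVP in the gas phase on the E-alkene path, 23.0 kcal/mol, is higher than that on the Z-alkene path, 21.5 kcal/mol. Beside these energies stands a second pair of barriers: the barrier in electronic energy above the reactant at its lowest located minimum at B3LYP-D3(BJ)/def2-SVP in the gas phase on the E-alkene path, 19.7 kcal/mol, is lower than that on the Z-alkene path, 22.7 kcal/mol.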